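Start with what the drawing hands you: `c1ccc(O[C:8]2=[CH:2][C:3](=[O:10])[C:6](=[O:1])[O:5]2)cc1>>c1ccc(O[C:8]([CH:2]=[C:3]=[O:10])=[O:5])cc1.[C-:6]#[O+:1]`. The reactant holds a five-membered ring with one oxygen in it. What sits on and around the reacting atoms? C6 carries the carbonyl oxygen O1 and stands between the ring oxygen O5 and C3. C3 carries a carbonyl oxygen of its own, O10. Across the ring, C8 bears the phenoxy group and is joined to O5 and, by a double bond, to C2.

As drawn, from left to right, this step is a loss of carbon monoxide from a furan-2,3-dione to an alpha-oxoketene.

Which bonds go? O5-C6 breaks and C6-C3 breaks, and both of them belong to C6. C6 then leaves the ring with O1 on it, and C6-O1 rises to a triple bond. And the atoms that stay? O5-C8 rises to a double bond, C8-C2 drops to a single bond, and C3-C2 rises to a double bond. The phenoxy group stays on C8 in the drawn product.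

Two questions stand open. How high is the saddle point on the way from one side of the arrow to the other? And when somebody quotes "the barrier" of this step, which number do they mean?

Let us fix the ground first: unless something else is named, an energy here is an electronic energy at ωB97M-V/def2-TZVP on geometries from B3LYP-D3(BJ)/def2-SVP in the gas phase, and a barrier is counted from the reactant at its lowest located minimum. On that footing the step needs a barrier in electronic energy above the reactant at its lowest located minimum at ωB97M-V/def2-TZVP//B3LYP-D3(BJ)/def2-SVP in the gas phase that comes to 19.1 kcal/mol. Is that the whole answer? That number is only the first kind of energy on your list, so let us walk along the others.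

The next kind brings in the zero-point term, and here you meet a barrier in electronic energy with zero-point energy above the reactant at its lowest located minimum at ωB97M-V/def2-TZVP//B3LYP-D3(BJ)/def2-SVP in the gas phase that comes to 16.5 kcal/mol. What comes after that? The enthalpy of activation is the difference in enthalpy between the saddle point and the reactant, the heat content at constant pressure that separates the top of the path from its start. For this step the calculation arrives at a barrier in enthalpy above the reactant at its lowest located minimum at ωB97M-V/def2-TZVP//B3LYP-D3(BJ)/def2-SVP in the gas phase that comes to 17.1 kcal/mol.

Now free energy, in its plain harmonic form, where you find a barrier in free energy (harmonic, 1 atm) above the reactant at its lowest located minimum at ωB97M-V/def2-TZVP//B3LYP-D3(BJ)/def2-SVP in the gas phase that comes to 15.8 kcal/mol. Change the treatment of the low modes, and the step shows a barrier in free energy (low modes after Grimme, 1 atm) above the reactant at its lowest located minimum at ωB97M-V/def2-TZVP//B3LYP-D3(BJ)/def2-SVP in the gas phase that comes to 15.8 kcal/mol. What about the standard state? With harmonic modes you get a barrier in free energy (harmonic, 1 M) above the reactant at its lowest located minimum at ωB97M-V/def2-TZVP//B3LYP-D3(BJ)/def2-SVP in the gas phase that comes to 15.8 kcal/mol. With the low modes treated as before, you have a barrier in free energy (low modes after Grimme, 1 M) above the reactant at its lowest located minimum at ωB97M-V/def2-TZVP//B3LYP-D3(BJ)/def2-SVP in the gas phase that comes to 15.8 kcal/mol.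

Where does the step lead?

The path has a reaction energy in electronic energy between the minima at the two ends of the path at ωB97M-V/def2-TZVP//B3LYP-D3(BJ)/def2-SVP in the gas phase that comes to 0.3 kcal/mol.

It also has a reaction energy in electronic energy between the minima at the two ends of the path at B3LYP-D3(BJ)/def2-SVP in the gas phase that comes to 6.4 kcal/mol.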